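`CC(=O)/[CH:3]=[N+:5](/C)[O-:4].C1COC([C:1]#[N:8])O1`

Let me start with what does not vary. Both reactions use `CC(=O)/[CH:3]=[N+:5](/C)[O-:4]`, with C3 doubly bonded to N5 and O4 on N5. Both send it against a cyano group, C1 triple-bonded to N8. I write the step out for the 1,3-dioxolan-2-yl member: `CC(=O)/[CH:3]=[N+:5](/C)[O-:4].C1COC([C:1]#[N:8])O1>>CC(=O)[C@@H:3]1[N:5](C)[O:4][C:1](C2OCCO2)=[N:8]1`. Two bonds form, C3-N8 and O4-C1, and a ring of five atoms closes through C1, N8, C3, N5 and O4. C3-N5 drops to a single bond. N8-C1 ends up drawn as a double bond.

Now the one change. It sits on C1. In `[N:8]#[C:1]C1OCCO1` C1 carries the 1,3-dioxolan-2-yl group, and in `CCC[C:1]#[N:8]` it carries the propyl group. C1 takes on a new bond in this step, so the group stands directly on a reacting atom.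

What is open? How high is each barrier? How far has each new bond come at the transition state? How evenly do the two change? Where does the step end?

I fix the convention for energies: here the level is ωB97M-V/def2-TZVP//B3LYP-D3(BJ)/def2-SVP in the gas phase, energies are told in electronic energy and a barrier is measured from the separated molecules, save where something else is named. On the barrier itself, from the 1,3-dioxolan-2-yl member to the propyl member the barrier in electronic energy above the separated molecules at ωB97M-V/def2-TZVP//B3LYP-D3(BJ)/def2-SVP in the gas phase goes up by 3.4 kcal/mol, from 11.6 kcal/mol to 15.0 kcal/mol.

Now the transition states, one bond at a time. Bond orders are Wiberg bond orders in the IAO basis, at B3LYP-D3(BJ)/def2-SVP. The group sits on C1. The bond to ask about now is O4-C1. How far has it come in each member? Then C3-N8, at the other end of the cyano group: how far has that one come? The two members are about the same in the mean share of their change in bond order that the two forming bonds have made, the share of its change in bond order that C3-N8 has made and the share of its change in bond order that O4-C1 has made, all at the transition state.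

How do the two new bonds stand to each other in the propyl member? At the transition state of the propyl member, O4-C1 and C3-N8 are about equally far along. And how evenly do they change in each member? The synchronicity at the transition state of the 1,3-dioxolan-2-yl member, 0.86, is smaller than that at the transition state of the propyl member, 0.94.

Where does the step end? At the closed ring, and the reaction energy in electronic energy between the separate, relaxed molecules of the two sides at ωB97M-V/def2-TZVP//B3LYP-D3(BJ)/def2-SVP in the gas phase for the 1,3-dioxolan-2-yl member, -28.6 kcal/mol, is lower than that for the propyl member, -25.6 kcal/mol.

I close on the barriers once more: the barrier in electronic energy above the separated molecules at B3LYP-D3(BJ)/def2-SVP in the gas phase for the 1,3-dioxolan-2-yl member, 9.0 kcal/mol, is lower than that for the propyl member, 13.3 kcal/mol.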